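The forecaster could see the two drawn molecules, the list of bonds that change, and the method to be used; no energy, no length and no bond order of the calculation was in view. The reaction is `N/[CH:5]=[CH:8]\[CH:9]=[CH2:2].O=[CH:6]O>>N[CH:5]([C:6](=O)O)/[CH:8]=[CH:9]\[CH3:2]`. For naming, partner A is `O=[CH:6]O`, which bears H6 and C6, and partner B is `[CH2:2]=[CH:9]/[CH:8]=[CH:5]\N`, which bears C2, C5, C8 and C9. Read off the structures, C5-C6 forms and C2-H6 forms while C6-H6 breaks. C5-C8 drops to a single bond, C8-C9 rises to a double bond, and C2-C9 drops to a single bond. The amino group stands on C5, and C6 carries both oxygen atoms as well as H6. The reacting atoms make up a ring of six atoms at the transition state.

From this the forecaster reasoned toward four quantities. It reasoned, mistakenly, that the amino group should make C5 the most nucleophilic position of the carbon chain, when that group in fact makes C8 and C2 the nucleophilic carbons; it also reasoned that the two oxygen atoms should make C6 electrophilic. The forecaster concluded that the carbon-carbon contact would be partly made at the saddle point while remaining short of a bond. The forecaster pictured the hydrogen as trailing, so that its bond to C6 should be stretched only part of the way. On the barrier, the forecaster argued that breaking a strong and weakly polarised formyl bond to hydrogen should be costly. It thought that the four-carbon chain would also have to curl toward the acid for the ring to close, which should add to the cost. The forecaster judged that such a geometry would lie between reactant and product.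

The geometry comes first. In the optimised saddle point the new carbon-carbon contact appears as C5-C6 measuring 2.18 Å at the transition state, to be set against C5-C6 measuring 1.53 Å at the product end of the path. On this distance, the blind forecast of 2.20 Å for C5-C6 at the transition state came out 0.02 Å too long, which counts as a hit. The bond that gives up the hydrogen starts as C6-H6 measuring 1.11 Å at the reactant end of the path, and the saddle point has C6-H6 measuring 1.38 Å at the transition state. The forecast of 1.35 Å for C6-H6 came out 0.03 Å too short, which counts as a hit. On the receiving side the same structure has C2-H6 measuring 1.38 Å. The vibrational analysis returns a single imaginary frequency of 1376i cm-1; of the stretching of the three forming and breaking bonds in the imaginary mode, C6-H6 makes up 51%, and of the stretching of the three forming and breaking bonds in the imaginary mode, C5-C6 makes up 1%.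

How much of each bond exists at that point is a separate question from its length. Throughout, by bond order is meant the Wiberg bond order in the IAO basis, by charge the IAO charge, at B3LYP-D3(BJ)/def2-SVP. For the hydrogen donor bond, C6-H6 stands at 50% of its change in bond order at the transition state; for the acceptor bond, C2-H6 stands at 48% of its change in bond order. For the carbon-carbon bond, C5-C6 stands at 35% of its change in bond order. By this measure the hydrogen is ahead of the carbon-carbon bond, so the guess that it would trail does not hold. Over the set, the three forming and breaking bonds have made 44% of their change in bond order on average, and the analysis assigns a synchronicity of 0.89 at the transition state. As to where the saddle point lies between the two ends, the blind forecast that the transition state would be central holds: the transition state is central.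

The energies remain. As a convention, what follows is electronic energy at M06-2X/def2-TZVP on geometries from B3LYP-D3(BJ)/def2-SVP in the gas phase wherever nothing else is named, with each barrier counted from the separated molecules. A decomposition is available at the level of the geometry optimisation only: the 27.3 kcal/mol of electronic energy to distort partner A, the 38.5 kcal/mol of electronic energy to distort partner B and the electronic interaction energy of -31.1 kcal/mol between them add up to the barrier of 34.7 kcal/mol in electronic energy above the separated molecules at B3LYP-D3(BJ)/def2-SVP in the gas phase. Between the two fragments, the electronic distortion energy of partner B at B3LYP-D3(BJ)/def2-SVP in the gas phase, 38.5 kcal/mol, is larger than that of partner A, 27.3 kcal/mol. The single-point refinement yields a barrier of 41.5 kcal/mol in electronic energy above the separated molecules at M06-2X/def2-TZVP//B3LYP-D3(BJ)/def2-SVP in the gas phase. Against that figure, the blind forecast of 37.0 kcal/mol for the barrier in electronic energy above the separated molecules at M06-2X/def2-TZVP//B3LYP-D3(BJ)/def2-SVP in the gas phase came out 4.5 kcal/mol too low.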